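`[H]/N=[C:2](/[C:8]#[N:6])[O:7][CH:9]=[O:4]`

Student: If a paper gives me a barrier for this rearrangement, how far does that number move when the level of theory changes?

Tutor: Begin with the ring of atoms in which the bonds change. At the saddle point the reacting atoms form a ring of six: C2, O7, C9, O4, C8 and N6. Now read the step from the structures. The reactant is `[H]/N=[C:2](/[C:8]#[N:6])[O:7][CH:9]=[O:4]`. C2 carries an imine nitrogen, the cyano group made of C8 and N6, and the oxygen O7 of a formate group. In that formate group C9 lies between O7 and the carbonyl oxygen O4. The product is `N=[c:2]1[n:6][c:8]1[O:4][CH:9]=[O:7]`.

Three bonds change as drawn. O4-C8 forms, which puts the formate group on the carbon of the former cyano group. C2-O7 breaks, which releases the formate group from C2. C2-N6 forms. C2 is already joined to C8 and C8 to N6, so this new bond closes a ring of three atoms in the product. The formate group has changed the oxygen through which it is attached: O7 in the reactant, O4 in the product.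

With the step clear, the questions can be put. How high is the climb to this saddle point? How far does the answer move from one level to another? And where does the product lie against the reactant?

One convention has to stand in front of any energy: what follows is electronic energy at B3LYP-D3(BJ)/def2-SVP in the gas phase wherever nothing else is named, with each barrier counted from the minimum at the reactant end of the path. The saddle point and the minima on both sides were optimised at B3LYP-D3(BJ)/def2-SVP, and every other level is a single point on those structures.

For the climb itself, the calculation gives a barrier in electronic energy above the minimum at the reactant end of the path at B3LYP-D3(BJ)/def2-SVP in the gas phase that comes to 53.2 kcal/mol. For the product side it gives a 36.4 kcal/mol reaction energy in electronic energy between the minima at the two ends of the path at B3LYP-D3(BJ)/def2-SVP in the gas phase.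

Take the neighbouring level next. There the calculation gives a barrier in electronic energy above the minimum at the reactant end of the path at B3LYP/def2-SVP//B3LYP-D3(BJ)/def2-SVP in the gas phase that comes to 53.4 kcal/mol, and going from B3LYP-D3(BJ)/def2-SVP to B3LYP/def2-SVP//B3LYP-D3(BJ)/def2-SVP, in electronic energy in the gas phase, moves the barrier, counted from the minimum at the reactant end of the path, by 0.2 kcal/mol, which counts as about the same. Between the two ends of the path it gives a 35.9 kcal/mol reaction energy in electronic energy between the minima at the two ends of the path at B3LYP/def2-SVP//B3LYP-D3(BJ)/def2-SVP in the gas phase.

Then comes the next level by name. The calculation gives a barrier in electronic energy above the minimum at the reactant end of the path at M06-2X/def2-TZVP//B3LYP-D3(BJ)/def2-SVP in the gas phase that comes to 59.8 kcal/mol. Against the geometry's own level, going from B3LYP-D3(BJ)/def2-SVP to M06-2X/def2-TZVP//B3LYP-D3(BJ)/def2-SVP, in electronic energy in the gas phase, raises the barrier, counted from the minimum at the reactant end of the path, by 6.6 kcal/mol. Beside that stands a 33.4 kcal/mol reaction energy in electronic energy between the minima at the two ends of the path at M06-2X/def2-TZVP//B3LYP-D3(BJ)/def2-SVP in the gas phase.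

One level remains. Here the calculation gives a barrier in electronic energy above the minimum at the reactant end of the path at ωB97M-V/def2-TZVP//B3LYP-D3(BJ)/def2-SVP in the gas phase that comes to 57.8 kcal/mol, along with a 35.7 kcal/mol reaction energy in electronic energy between the minima at the two ends of the path at ωB97M-V/def2-TZVP//B3LYP-D3(BJ)/def2-SVP in the gas phase. As for the shift, going from B3LYP-D3(BJ)/def2-SVP to ωB97M-V/def2-TZVP//B3LYP-D3(BJ)/def2-SVP, in electronic energy in the gas phase, raises the barrier, counted from the minimum at the reactant end of the path, by 4.6 kcal/mol.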